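What happens to the barrier of a diazo cycloaddition when the oxazol-2-yl group on the alkyne is exchanged for a 1,3-dioxolan-2-yl group?

Start with the drawn reaction of the first member: `C[CH:3]=[N+:9]=[N-:8].c1coc([C:6]#[CH:7])n1>>C[C@H:3]1[N:9]=[N:8][CH:7]=[C:6]1c1ncco1`. The second member has the same diazo partner, `C[CH:3]=[N+:9]=[N-:8]`, and its alkyne is `[CH:7]#[C:6]C1OCCO1`. In both members a methyl group and a hydrogen sit on C3, the diazo carbon, and C7, the end of the triple bond, carries hydrogen. The varied group sits on C6 itself, an atom that gains a bond. Two bonds form, C3-C6 and N8-C7, so a five-membered ring closes through C3, N9, N8, C7 and C6. In the product, C3-N9 is a single bond and C6-C7 is a double bond inside that ring. The oxazol-2-yl group is joined to C6 through its ring carbon between nitrogen and oxygen. The 1,3-dioxolan-2-yl group is joined to C6 through a saturated carbon that bears two oxygens.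

The forecaster reasoned that the barrier would depend mainly on how well the group on C6 could accept electron density flowing onto the alkyne. It judged that the saturated acetal carbon could not conjugate with the triple bond. The forecaster expected the alkyne with that group to stay essentially unactivated. From the oxazol-2-yl group it expected conjugation with the triple bond and a lower empty orbital on the alkyne. It also expected that ring to delocalize the negative charge building up on the alkyne carbons. The forecaster therefore expected the oxazol-2-yl member to have the lower barrier, and it guessed a size for the gap.

Here the level is ωB97M-V/def2-TZVP//B3LYP-D3(BJ)/def2-SVP in the gas phase, energies are told in electronic energy and a barrier is measured from the complex of the two partners, save where something else is named. On the direction: the blind forecast that the oxazol-2-yl member would have the lower barrier holds: the barrier in electronic energy above the complex of the two partners at ωB97M-V/def2-TZVP//B3LYP-D3(BJ)/def2-SVP in the gas phase for the oxazol-2-yl member, 12.7 kcal/mol, is lower than that for the 1,3-dioxolan-2-yl member, 15.3 kcal/mol. As for the size of the gap, the blind forecast of 2.5 kcal/mol for the gap by which the oxazol-2-yl member would lie below the other, both barriers taken in electronic energy above the complex of the two partners at ωB97M-V/def2-TZVP//B3LYP-D3(BJ)/def2-SVP in the gas phase, came out 0.1 kcal/mol too small, which counts as a hit. Stated from the two members directly, the barrier in electronic energy above the complex of the two partners at ωB97M-V/def2-TZVP//B3LYP-D3(BJ)/def2-SVP in the gas phase of the 1,3-dioxolan-2-yl member lies 2.6 kcal/mol above that of the oxazol-2-yl member.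

Now the transition state of each member, where the reacting atoms form a ring of five atoms. The bond to examine at the changed carbon is C3-C6, and the other new bond is N8-C7, at the carbon carrying hydrogen. The bond orders are of Wiberg's kind, in the IAO basis, at B3LYP-D3(BJ)/def2-SVP. The two members are about the same in the C3-C6 distance, the N8-C7 distance, the mean share of their change in bond order that the two forming bonds have made and the synchronicity, all at the transition state. On the position along the path, the transition state is early in both members.

The far end of the path comes next, with the two ring products. There, the reaction energy in electronic energy between the minima at the two ends of the path at ωB97M-V/def2-TZVP//B3LYP-D3(BJ)/def2-SVP in the gas phase for the 1,3-dioxolan-2-yl member, -57.8 kcal/mol, is higher than that for the oxazol-2-yl member, -60.3 kcal/mol.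

The energies taken with the functional of the geometries complete the comparison. The oxazol-2-yl member has a barrier of 11.5 kcal/mol in electronic energy above the complex of the two partners at B3LYP-D3(BJ)/def2-SVP in the gas phase for the oxazol-2-yl member. The 1,3-dioxolan-2-yl member has a barrier of 13.8 kcal/mol in electronic energy above the complex of the two partners at B3LYP-D3(BJ)/def2-SVP in the gas phase for the 1,3-dioxolan-2-yl member.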